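The forecaster had the structures, the bonds that change, the level and the medium before it, and it had no number of the calculation. The reaction in question is `C[C:5]([CH:6]=[CH2:1])=[CH2:4].CC(=O)[C:7]#[C:8]C(F)(F)F>>CC(=O)[C:7]1=[C:8](C(F)(F)F)[CH2:4][C:5](C)=[CH:6][CH2:1]1`. The step drawn here, read from left to right, is a Diels-Alder reaction with an alkyne as the dienophile. Turning an acyl group about its bond to the alkyne carbon can give more than one saddle point, and only one of them is given here, so its barrier is not shown to be the lowest; in a check of twelve reactions of ester and ketone alkynes (b3lyp-d3bj with def2-svp, three starts each, one group turned) two or three were found, the next about as high as the lowest on ten. Partner A is `[CH2:1]=[CH:6][C:5](=[CH2:4])C`, which bears C1, C4, C5 and C6, and partner B is `CC(=O)[C:7]#[C:8]C(F)(F)F`, which bears C7 and C8. In partner A a methyl group stands on C5, C1 is joined to C6, and C4 is joined to C5. In partner B an acetyl group stands on C7 and a trifluoromethyl group stands on C8. The new bonds C1-C7 and C4-C8 form, and the drawn product has a ring of six atoms. In that ring C6-C5 and the former triple bond C7-C8 are double bonds, while C1-C6 and C5-C4 are single bonds.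

The forecaster reasoned that the acetyl and trifluoromethyl groups would activate the alkyne. It reasoned that bending the linear alkyne would push the barrier up, and that the two groups would compensate. The forecaster expected the penalty of bringing two molecules together to enter the free-energy barrier as well. It took the methyl group on C5 to make C1 the more nucleophilic end of the diene, which is probably mistaken, as a methyl group there normally favours C4. It mistakenly took conjugation with the carbonyl to make C7 the more electrophilic alkyne carbon, whereas that conjugation favours the far carbon, C8. The forecaster inferred that C1-C7 would be the shorter of the two forming bonds at the saddle point, and that C4-C8 would be the longer. The forecaster expected the reaction to release energy and the forming bonds to remain long. An early transition state should come of that.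

Now the optimised saddle point, which has a C1-C7 distance of 2.60 Å at the transition state. The forecast of 2.20 Å for C1-C7 proved 0.40 Å too short. The other forming bond stands at a C4-C8 distance of 2.12 Å. The forecast of 2.42 Å for C4-C8 proved 0.30 Å too long. The path ends with a C1-C7 distance of 1.51 Å at the product end of the path and a C4-C8 distance of 1.51 Å.

How far have the bonds come at the saddle point? The bond orders are of Wiberg's kind, in the IAO basis and the charges are IAO charges, at B3LYP-D3(BJ)/def2-SVP. The two forming bonds show a C1-C7 bond order of 0.17 at the transition state and a C4-C8 bond order of 0.36. Within partner A the same structure carries a C6-C5 bond order of 1.25, a C1-C6 bond order of 1.68 and a C5-C4 bond order of 1.49. The alkyne unit of partner B retains a C7-C8 bond order of 2.39. C1-C7 has made 16% of its change in bond order, and C4-C8 has made 36% of its change in bond order. The two forming bonds have made 26% of their change in bond order on average. The blind forecast that the transition state would be early holds: the saddle point is early. At the transition state, C1-C7 is less advanced than C4-C8. Along the path C4-C8 changes before C1-C7, and along the path the bonds change in one stage.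

Between the two molecules, the frontier orbitals come next. Partner A contributes the HOMO of partner A at -6.4 eV at B3LYP-D3(BJ)/def2-SVP, and partner B contributes the LUMO of partner B at -2.5 eV at B3LYP-D3(BJ)/def2-SVP. The gap from the HOMO of partner A to the LUMO of partner B at B3LYP-D3(BJ)/def2-SVP, 3.9 eV, is smaller than the gap from the HOMO of partner B to the LUMO of partner A at B3LYP-D3(BJ)/def2-SVP, 7.2 eV. Partner A has given up 0.21 e of charge at the transition state, and partner B has taken up 0.21 e of charge at the transition state.

That leaves the energies. Unless something else is named, barriers are counted from the separated molecules and given in free energy (low modes after Grimme, 1 M), in the gas phase, at ωB97M-V/def2-TZVP//B3LYP-D3(BJ)/def2-SVP. The climb to the saddle point can be split into the cost of shaping each partner and the energy of their contact. The 13.2 kcal/mol of electronic energy to distort partner A, the 11.3 kcal/mol of electronic energy to distort partner B and the electronic interaction energy of -18.7 kcal/mol between them add up to the barrier of 5.8 kcal/mol in electronic energy above the separated molecules at B3LYP-D3(BJ)/def2-SVP in the gas phase. A continuum medium enters as well: the barrier, counted from the separated molecules, moves by 0.9 kcal/mol on the way from the gas phase into the SMD (solvation model based on density) continuum model of acetonitrile, at B3LYP-D3(BJ)/def2-SVP, in electronic energy: the two values count as about the same. Over the whole step the calculation arrives at a -53.3 kcal/mol reaction energy at ωB97M-V/def2-TZVP//B3LYP-D3(BJ)/def2-SVP in the gas phase, in free energy (low modes after Grimme, 1 M), between the separate, relaxed molecules of the two sides. The height of the barrier remains. With the saddle point and the minima on both sides kept as optimised at B3LYP-D3(BJ)/def2-SVP, the barrier in free energy (low modes after Grimme, 1 M) above the separated molecules in the gas phase comes to 18.9 kcal/mol at B3LYP-D3(BJ)/def2-SVP, 22.2 kcal/mol at M06-2X/6-31G(d), 25.4 kcal/mol at M06-2X/def2-TZVP, 17.6 kcal/mol at PBE0-D3(BJ)/def2-SVP and 25.8 kcal/mol at ωB97M-V/def2-TZVP. The blind forecast of 22.0 kcal/mol for the barrier in free energy (low modes after Grimme, 1 M) above the separated molecules at ωB97M-V/def2-TZVP//B3LYP-D3(BJ)/def2-SVP in the gas phase proved 3.8 kcal/mol too low.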